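`CC(C)C[C+]([CH:9]=[CH2:5])[CH:6]=[CH2:3]>>CC(C)CC1=[CH:6][CH2:3][CH2:5][CH+:9]1`

`Fc1ccc([C+]([CH:9]=[CH2:5])[CH:6]=[CH2:3])cc1>>Fc1ccc(C2=[CH:6][CH2:3][CH2:5][CH+:9]2)cc1`

The two reactions drawn here belong to one class: read from left to right, each is a 4 pi electrocyclic ring closure of a pentadienyl cation.

Same in both the isobutyl member and the 4-fluorophenyl member: a five-carbon cationic chain. Its middle carbon, which has no label, carries the formal positive charge and two vinyl arms, one running from C9 to C5 and the other from C6 to C3. Each arm is drawn with a double bond, and C5 and C3 are the terminal methylene carbons. In both reactions, C5-C3 forms, joining the two arm ends and closing a five-membered ring. C5-C9 drops to a single bond, and C6-C3 drops to a single bond. No bond breaks as drawn. In each product, a double bond runs from C6 to the old middle carbon, and the formal positive charge stands on C9, giving a cyclopentenyl cation.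

The one change is the group on the middle carbon. The isobutyl member has an isobutyl group there, attached through its methylene carbon. The 4-fluorophenyl member has a phenyl ring there, with fluorine opposite the point of attachment. This position is directly bonded to C6 and C9, with C6 between the group and C3 and C9 between the group and C5. In each product, the group stays on that carbon, now a ring member.

Gaps of 1.0 kcal/mol or less are left uncalled; the numbers compared are electronic energies at B3LYP-D3(BJ)/def2-SVP; one set of geometries, from the gas phase, serves both media; the zero of both barriers is the reactant at its lowest located minimum.

For the isobutyl member the barrier in the gas phase is 11.3 kcal/mol, for the 4-fluorophenyl member it is 14.9 kcal/mol; between the two lies a gap of 3.6 kcal/mol, the isobutyl member being the lower.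

The isobutyl member's barrier stands at 9.1 kcal/mol and the 4-fluorophenyl member's at 10.3 kcal/mol in a conductor-like polarizable continuum model of acetonitrile; the isobutyl member's is the lower by 1.2 kcal/mol.

The isobutyl member's barrier moves by -2.2 kcal/mol from the gas phase to the conductor-like model of acetonitrile, the 4-fluorophenyl member's by -4.6 kcal/mol; with its sign, as the 4-fluorophenyl member's barrier less the isobutyl member's, the gap reads +3.6 kcal/mol and then +1.2 kcal/mol: a move of 2.4 kcal/mol.

Across 72 counted pairs of 38 reactions in this class, barriers move by 3.6 kcal/mol in the median, gaps by 1.1 kcal/mol, each taken without its sign; in eight of ten pairs the gap moves by 2.2 kcal/mol at most; taken over the 61 pairs whose gap is called in the gas phase: the same order in the conductor-like model of acetonitrile in 56, the other order in none, too close to call in 5; this pair is among those counted.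

With a further pair of the class in view, what the gap is in the gas phase serves as the estimate in the conductor-like model of acetonitrile, and eight of ten stay within 2.2 kcal/mol of that; the barriers themselves move at least twice as far: 3.6 kcal/mol in the median against 1.1 kcal/mol; how true the continuum model is lies outside these numbers.

Here the gap moves by 2.4 kcal/mol, which is beyond the allowance of 2.2 kcal/mol; and the order stands: the lower barrier is the isobutyl member's in the gas phase and in the conductor-like model of acetonitrile.

How often such an estimate holds was counted on some computed cases of the class; for further cases it may hold less often.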